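`[CH2:5]=[CH2:2].[H]/N=C\[C:4](=N/[H])[NH:1]C`

How far, and which way, is the barrier of this step corrected, and what margin do I keep on a further step?

Let us take it slowly. The bonds change in a ring of four reacting atoms at the saddle point, N1, C4, C5 and C2, and the reaction as drawn is `[CH2:5]=[CH2:2].[H]/N=C\[C:4](=N/[H])[NH:1]C>>[H]/N=C\[C:4](=N/[H])[CH2:5][CH2:2][NH:1]C`. The steps classed with this one are steps that start from two molecules, taken from a public data set and computed anew; they share one pattern of bonds with it: a carbon-carbon bond forms, a carbon-nitrogen bond forms, a carbon-nitrogen bond breaks and a carbon-carbon double bond becomes a single bond. Membership goes by the changing bonds and by which of them share an atom, not by what else the molecules bear; the largest member has 10 non-hydrogen atoms.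

Look at the two molecules in turn. Ethene, `[CH2:5]=[CH2:2]`, brings two methylene carbons, C2 and C5, joined by a double bond, and each of them bears two hydrogens. The partner, `[H]/N=C\[C:4](=N/[H])[NH:1]C`, is a short open chain. Its carbon C4 has three neighbours: an imine nitrogen, held by a double bond and bearing one hydrogen; an iminomethyl group, which is a carbon with one hydrogen, double-bonded to a nitrogen with one hydrogen; and N1, held by a single bond. N1 bears one hydrogen and a methyl group.

Now to the bonds. The bond C5-C4 forms and the new bond C2-N1 forms, while N1-C4 breaks and C2-C5 drops to a single bond. In the product, `[H]/N=C\[C:4]([CH2:5][CH2:2][NH:1]C)=N/[H]`, a two-carbon chain runs from C4 to N1, with C5 on C4 and C2 on N1: C4 now bears a carbon where it bore a nitrogen.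

One level throughout, B3LYP-D3(BJ)/def2-SVP, gas phase, geometries and harmonic frequencies included; in this class two molecules meet at the saddle point; each barrier is taken from the separated molecules. A barrier with zero-point energy is the electronic barrier plus the change in the energy that vibrations retain at absolute zero. The electronic barrier of this step, 51.2 kcal/mol, becomes 53.3 kcal/mol with zero-point energy: the correction amounts to +2.1 kcal/mol. Four in five of 210 counted steps of the class show a correction from +0.3 kcal/mol to +1.9 kcal/mol, median +1.1 kcal/mol; this step's correction lies over that range. With only the electronic barrier of a further step in hand: add 1.1 kcal/mol, keep 0.8 kcal/mol as margin; at least four of five counted steps lay inside. Here: 52.3 kcal/mol by the sum, 53.3 kcal/mol by the calculation: 1.0 kcal/mol apart, outside the margin.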